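`C[N:6](C)[CH3:2].N/[CH:5]=[N:3]\O`

Reading the drawing as a synthetic chemist, I start with what sits where. N6 carries three methyl groups, and C2 is one of them. On the other partner, C5 carries an amino group and a hydrogen and is double-bonded to N3, and N3 carries a hydroxyl group. The reaction as drawn is `C[N:6](C)[CH3:2].N/[CH:5]=[N:3]\O>>C[N:6](C)[CH:5](N)[N:3](O)[CH3:2]`. In the drawn product, C5 still has its amino group and now also carries N6, while N3 still has its hydroxyl group and now also carries the methyl carbon C2. So N6-C5 forms, C2-N3 forms, C2-N6 breaks, and C5-N3 drops to a single bond. At the transition state the reacting atoms C2, N6, C5 and N3 form a ring of four atoms.

From these structures one would expect a hard step. The forecaster judged a four-centre methyl transfer to be costly. It thought N6 would be a poor leaving group for C2 until it was becoming cationic. It reasoned that N6 would move onto C5 first and push electron density onto N3. The forecaster expected N3 to pull the methyl off N6 only after that, with C2-N6 breaking later than N6-C5 forms. It reasoned that the methyl shift would be the hard part, so the transition state would sit late. It expected a path in two stages through one saddle point.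

Now for the calculation. Unless something else is named, an energy here is an electronic energy at B3LYP-D3(BJ)/def2-SVP in the gas phase, and a barrier is counted from the complex of the two partners. The bond orders are of Wiberg's kind, in the IAO basis and the charges are IAO charges.

Where does the transition state lie? The transition state lies at 63% of the stretch of the path in which the bonds change. For the bonds at N6 and C2, 63% into the stretch of the path in which the bonds change, the electronic energy at B3LYP-D3(BJ)/def2-SVP in the gas phase stands at 87.1 kcal/mol above the complex of the two partners; N6-C5 is 1.55 Å long (bond order 0.81), C2-N3 is 2.23 Å long (0.42), C2-N6 is 2.02 Å long (0.47). Comparing the bonds there, at the transition state, N6-C5 is further along than C2-N6. The blind forecast that the transition state would be late holds: judged by how far the bond changes have come, the transition state is late.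

How high is this point? The calculation puts it at an 89.1 kcal/mol barrier in electronic energy above the complex of the two partners at ωB97M-V/def2-TZVP//B3LYP-D3(BJ)/def2-SVP in the gas phase. The path's own figure is an 87.1 kcal/mol barrier in electronic energy above the complex of the two partners at B3LYP-D3(BJ)/def2-SVP in the gas phase. The blind forecast of 50.0 kcal/mol for the barrier in electronic energy above the complex of the two partners at B3LYP-D3(BJ)/def2-SVP in the gas phase was 37.1 kcal/mol too low.

Do the bonds change together or one after the other? Along the path N6-C5 changes before C2-N3. Taking N6 and its two bonds, N6-C5 is half changed at 36% of the stretch of the path in which the bonds change, and C2-N6 is half changed at 61% of that stretch. As for the sequence, the blind forecast that N6-C5 would change before C2-N6 along the path holds: along the path N6-C5 changes before C2-N6. The forecast that the path would run in two stages does not hold: along the path the bonds change in one stage.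

The bond to read at the far side of the stretch is C2-N3, and 99% into the stretch of the path in which the bonds change, the electronic energy at B3LYP-D3(BJ)/def2-SVP in the gas phase stands at 56.5 kcal/mol above the complex of the two partners; N6-C5 is 1.44 Å long (bond order 0.97), C2-N3 is 1.87 Å long (0.88), C2-N6 is 2.38 Å long (0.04). The point at 99% of that stretch is not the path's end: its energy stands 50.4 kcal/mol above the minimum at the product end of the path. The step as a whole carries a 6.1 kcal/mol reaction energy in electronic energy between the minima at the two ends of the path at B3LYP-D3(BJ)/def2-SVP in the gas phase.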